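In `C1C[N+:4]([O-:3])=[CH:2]C1.FC[C:1]#[CH:6]>>FC[C:1]1=[CH:6][O:3][N:4]2CCC[C@H:2]21`, a fluoromethyl group sits on C1 of the alkyne, C6 bears a hydrogen, and the reacting atoms C2 and N4 of the other partner are linked through a chain of three methylene groups. The step drawn here, read from left to right, is a 1,3-dipolar cycloaddition of a nitrone to an alkyne. The left side holds two separate molecules. The nitrone `[O-:3][N+:4]1=[CH:2]CCC1` is a five-membered ring in which N4 carries a formal positive charge and a double bond to C2, while O3 on N4 carries a formal negative charge. C2 bears one hydrogen. The alkyne `[CH:6]#[C:1]CF` has its triple bond between C1 and C6, with the fluorine on the carbon attached to C1. The right side holds one molecule, `FC[C:1]1=[CH:6][O:3][N:4]2CCC[C@@H:2]12`, with two five-membered rings sharing the bond between C2 and N4, and it has no formal charges. Two bonds are new: C2-C1, which joins the nitrone's ring carbon to the alkyne carbon with the fluoromethyl group, and O3-C6, which joins the oxygen to the alkyne's hydrogen-bearing end. No pair of bonded atoms comes apart. C2-N4 drops to a single bond, and C1-C6 goes from a triple bond to a double bond. C2 is now a stereocentre, drawn as one configuration. Everything here is at B3LYP-D3(BJ)/def2-SVP in the gas phase, the geometries and harmonic frequencies too; both reaction energies are taken between the separate, relaxed molecules of the two sides, the reactant side's energy being taken off the product side's; in this class two molecules become one. A correction of +4.3 kcal/mol leads from this step's reaction energy of -53.7 kcal/mol in electronic energy to -49.4 kcal/mol with zero-point energy. Zero-point energy is what vibrations hold even at absolute zero; where two molecules join, part of their translation and rotation turns into new vibrations, which add to the product side's zero-point energy. Over all 22,029 computed steps in which two molecules become one, whatever their class, none larger than 28 non-hydrogen atoms, the corrections centre on a median of +4.5 kcal/mol, with four in five between +3.4 kcal/mol and +5.6 kcal/mol; for a step whose class is not counted, that gives: electronic reaction energy plus 4.5 kcal/mol, margin 1.1 kcal/mol. That count is mostly of cycloadditions, though, and a whole class of any kind can lie outside its margin. In this class by itself 424 steps are counted: a median correction of +3.9 kcal/mol, with four in five from +3.3 kcal/mol to +4.3 kcal/mol; this step's own correction lies at the upper end of that range. To estimate the reaction energy with zero-point energy of a further step of this class, add 3.9 kcal/mol to its electronic reaction energy and allow 0.6 kcal/mol, as far as that range reaches from the median; both margins are on the correction between the two kinds of energy, neither on the level's own error. Worked on this step, the rule by the count of molecules gives -49.2 kcal/mol; computed: -49.4 kcal/mol; 0.2 kcal/mol apart, inside the count's margin of 1.1 kcal/mol. The class's rule yields -53.7 kcal/mol plus 3.9 kcal/mol, that is -49.8 kcal/mol, and leaves 0.4 kcal/mol to the computed -49.4 kcal/mol: inside the class's margin of 0.6 kcal/mol; on this step the rule by the count of molecules is the closer of the two.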